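Look at the reaction as drawn: `C[C@H:5]1[CH:2]=[C:6](C(F)F)[CH2:9][C:7](=O)[O:3]1>>C/[CH:5]=[CH:2]\[C:6](C(F)F)=[CH2:9].O=[C:7]=[O:3]`. Two bonds have to break here, C9-C7 and C5-O3, and no pair of atoms that stood apart becomes bonded. What does that do to the rest of the molecule? The reactant is a six-membered ring. Walk round it from C5: you pass C2, C6, C9, C7 and O3, and you are back at C5. C5 carries a methyl group, and C6 carries a difluoromethyl group. C7 keeps its carbonyl oxygen and also holds O3, so those three atoms leave as carbon dioxide. O3-C7 rises to a double bond. In the remaining chain, C2-C5 rises to a double bond, C9-C6 rises to a double bond, and C6-C2 drops to a single bond. As drawn, from left to right, this step is a retro-hetero-Diels-Alder loss of carbon dioxide from a 3,6-dihydro-2-pyranone to a diene.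

Now you have two ends and one saddle point between them. How high is that saddle point? And when you say "the barrier", how many numbers can you mean? Fix your convention before you quote anything. Here the level is ωB97M-V/def2-TZVP//B3LYP-D3(BJ)/def2-SVP in the gas phase, energies are told in electronic energy and a barrier is measured from the reactant at its lowest located minimum, save where something else is named. On that footing, the calculation finds a barrier of 51.1 kcal/mol at ωB97M-V/def2-TZVP//B3LYP-D3(BJ)/def2-SVP in the gas phase, in electronic energy, above the reactant at its lowest located minimum.

What happens when you hold the structures still and change the energy method? One set of structures, the saddle point and the minima on both sides as optimised at B3LYP-D3(BJ)/def2-SVP, gives a barrier in electronic energy above the reactant at its lowest located minimum in the gas phase of 44.4 kcal/mol at B3LYP-D3(BJ)/def2-SVP, 50.8 kcal/mol at M06-2X/6-311+G(d,p), 52.2 kcal/mol at ωB97X-D/def2-SVP, 49.8 kcal/mol at ωB97X-D/def2-TZVP and 51.1 kcal/mol at ωB97M-V/def2-TZVP. Next, set these values one at a time beside the value from the level that made the geometries. Begin with this pair: from B3LYP-D3(BJ)/def2-SVP to M06-2X/6-311+G(d,p)//B3LYP-D3(BJ)/def2-SVP the barrier, counted from the reactant at its lowest located minimum, rises by 6.4 kcal/mol; both barriers are in electronic energy in the gas phase. Take the next pair: from B3LYP-D3(BJ)/def2-SVP to ωB97X-D/def2-SVP//B3LYP-D3(BJ)/def2-SVP the barrier, counted from the reactant at its lowest located minimum, rises by 7.8 kcal/mol; both barriers are in electronic energy in the gas phase. And here is one pair more: from B3LYP-D3(BJ)/def2-SVP to ωB97X-D/def2-TZVP//B3LYP-D3(BJ)/def2-SVP the barrier, counted from the reactant at its lowest located minimum, rises by 5.4 kcal/mol; both barriers are in electronic energy in the gas phase.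

So far the molecule has been alone. What happens when you surround it with a continuum? Start with one solvent and its two models. For the first model, at B3LYP-D3(BJ)/def2-SVP, in electronic energy, a conductor-like polarizable continuum model of acetonitrile in place of the gas phase lowers the barrier, counted from the reactant at its lowest located minimum, by 1.4 kcal/mol. For the second, at B3LYP-D3(BJ)/def2-SVP, in electronic energy, the SMD (solvation model based on density) continuum model of acetonitrile in place of the gas phase lowers the barrier, counted from the reactant at its lowest located minimum, by 1.1 kcal/mol. Then turn to the other solvent, again with two models. With the first of them, at B3LYP-D3(BJ)/def2-SVP, in electronic energy, a conductor-like polarizable continuum model of toluene in place of the gas phase moves the barrier, counted from the reactant at its lowest located minimum, by 0.7 kcal/mol: the two values count as about the same. With the second, at B3LYP-D3(BJ)/def2-SVP, in electronic energy, the SMD (solvation model based on density) continuum model of toluene in place of the gas phase moves the barrier, counted from the reactant at its lowest located minimum, by 0.5 kcal/mol: the two values count as about the same.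

Where does the step lead? You finish with the diene `C=C(/C=C\C)C(F)F` and with `O=C=O`. The step has a 2.1 kcal/mol reaction energy at B3LYP-D3(BJ)/def2-SVP in the gas phase, in electronic energy, between the minima at the two ends of the path. The path shows a 2.9 kcal/mol reaction energy at ωB97M-V/def2-TZVP//B3LYP-D3(BJ)/def2-SVP in the gas phase, in electronic energy, between the minima at the two ends of the path.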